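Here is the step: `c1cc(N2C[C@@H](CN3CCCC3)N=N2)c2cc[c:4]([Br:3])cc2n1.[Cu:5]<-1(<-[NH:1](CC[NH]1C)C)[N:2]1C(=[O:6])CCC1>>[Cu:5]<-1([N:2]2CCCC2=[O:6])([Br:3])(<-[NH](CC[NH:1]1C)C)[c:4]1cc2c(c(N3C[C@H](N=N3)CN3CCCC3)ccn2)cc1`. As the drawing has it, Cu5-C4 and Cu5-Br3 form, and C4-Br3 breaks. The step is the cleavage of an aryl-halogen bond at a neutral copper complex, an oxidative addition. What sits on the metal? In the starting complex Cu5 carries dimethylethylenediamine and a deprotonated pyrrolidinone. In the drawing an arrow marks a bond for which the ligand gives both electrons. OrbMol v2 (a neural network potential) yielded both geometries and energies. The complex was taken as a singlet throughout. And where is the aryl bromide, a quinoline with Br3 on C4? The two drawn molecules make up one complex at the start, and the aryl halide is not yet bound to Cu5 at the start, and its approach is part of the climb. Note also that H1 sits on a diamine nitrogen and O6 on the ring carbon bonded to N2.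

The forecaster was given the drawing, the kind of step, the method and a note on the starting form, and no number. The forecaster began at the metal, a low-valent centre fed by the neutral diamine and by the anionic amidate nitrogen N2, whose push of electrons favoured insertion into C4-Br3. It pictured the diamine tolerating crowding as the centre moved from a roughly trigonal to a square-pyramidal form, with one arm perhaps loosening at the transition state. The electron-poor fused ring, it reasoned, would help the metal back-donate into the antibonding orbital of C4-Br3 and trim the barrier a little against plain bromobenzene. The substituents on the far ring lay away from C4, and their likely role was limited to noncovalent contacts at the outset, whose loss would add a little to the climb. What weighed most was the change to high-valent copper, costly for a metal that holds its filled shell tightly, and with nothing around the complex to stabilise a polarised saddle point, it settled on a sizeable barrier and an uphill step despite the new bonds. An uphill step in turn pointed to a fairly late, triangular saddle point, with Cu5-C4 almost formed and C4-Br3 well stretched.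

OrbMol v2 approximates ωB97M-V/def2-TZVPD; a small network trained at that level on like steps corrected the electronic energies. What, then, does the climb cost you? Barriers count from the starting minimum, as gas-phase electronic energy. The step passes over a barrier of 13.1 kcal/mol. The barrier starts from a single conformer and arrangement of the partners, and a lower one is not ruled out. For the barrier the guess was 27.0 kcal/mol, 13.9 kcal/mol too high. And the finish? The end lies 10.3 kcal/mol above the start, which leaves a return barrier of 2.8 kcal/mol. The guess of 9.0 kcal/mol for the end minus the start lay 1.3 kcal/mol too low. In one direction, forward or back, the barrier lies near the error of the method.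

What happens to the bonds along the way? C4-Br3 runs from 1.90 Å through 2.21 Å at the top to 2.73 Å. For C4-Br3 at the saddle the forecast came to 2.15 Å, 0.06 Å too short. Cu5-C4 passes from 2.05 Å at the top to 1.91 Å at the finish. The guess of 2.00 Å for Cu5-C4 at the saddle point proved 0.05 Å too short. At the top Cu5-Br3 is 2.39 Å, at the finish 2.31 Å. At the top Cu5-N2 is 1.97 Å, at the finish 1.96 Å. At the top the angle C4-Cu5-Br3 is 59°, at the finish 80°. The angle N2-Cu5-C4 passes from 99° at the top to 88° at the finish. The contact H1···O6 passes from 1.9 Å through 1.8 Å at the top to 1.7 Å. Copper holds one nitrogen of the chelating ligand only loosely at the end of this step.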